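`C1CC([C@@H]2C[C@@H:2]3[CH:9]=[N:6][C@H:1]2[N:8]=[N:5]3)C1`

The reactant has two bridgehead carbons, C1 and C2. C1 is bonded to N6, to N8 and to the ring carbon that bears the cyclobutyl group. C2 is bonded to N5, to C9 and to the methylene carbon of the saturated bridge. N5 and N8 are joined by a double bond, and so are N6 and C9.

The step as drawn is `C1CC([C@@H]2C[C@@H:2]3[CH:9]=[N:6][C@H:1]2[N:8]=[N:5]3)C1>>C1CC([C@@H]2C[CH:2]=[CH:9][N:6]=[CH:1]2)C1.[N:5]#[N:8]`.

As drawn, from left to right, this step is a retro-Diels-Alder loss of dinitrogen from the bicyclic adduct of an azine and an alkene.

C2-N5 and N8-C1 break, and N5 and N8 leave as dinitrogen. C2-C9 rises to a double bond, C1-N6 rises to a double bond, N5-N8 rises to a triple bond, and N6-C9 drops to a single bond.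

The forecaster reasoned that the path would run in one stage through a single transition state, with no intermediate. It reasoned that both bonds would have to lengthen appreciably before the nitrogen pair could depart, and it judged the transition state to be central. The forecaster reasoned that the lone pair on N6 could feed electron density into the loosening N8-C1 bond. The forecaster reasoned that C2 would lack such a neighbour, and it expected N8-C1 to stretch ahead of C2-N5. The forecaster guessed the height of the barrier from the family of bridged azo compounds.

How many stages does the path run through? The blind forecast that the path would run in one stage holds: the path runs in one stage.

The setting, unless another is named: electronic energy, B3LYP-D3(BJ)/def2-SVP, the gas phase, with a barrier measured from the minimum at the reactant end of the path. Bond orders are Wiberg bond orders in the IAO basis. At C2-N5 and N8-C1 the calculation finds that 2% of the way along the stretch of the path in which the bonds change, the electronic energy at B3LYP-D3(BJ)/def2-SVP in the gas phase lies 1.5 kcal/mol above the minimum at the reactant end of the path; C2-N5 measures 1.59 Å (bond order 0.86), N8-C1 measures 1.56 Å (0.88).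

Where does the transition state lie? The transition state comes at 27% of the stretch of the path in which the bonds change. For C2-N5 and N8-C1 once more, 27% of the way along the stretch of the path in which the bonds change, the electronic energy at B3LYP-D3(BJ)/def2-SVP in the gas phase lies 7.8 kcal/mol above the minimum at the reactant end of the path; C2-N5 measures 1.87 Å (bond order 0.55), N8-C1 measures 1.79 Å (0.59). The blind forecast that the transition state would be central does not hold: judged by how far the bond changes have come at the transition state, 39% on average (under 40% early, over 60% late), the transition state is early; the per cent of the stretch says where it lies on the way, which is another measure.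

Do C2-N5 and N8-C1 change together or one after the other? At the transition state, C2-N5 and N8-C1 are about equally far along. C2-N5 is half changed at 33% of the stretch of the path in which the bonds change; N8-C1 is half changed at 36% of that stretch. As to the sequence, the blind forecast that N8-C1 would change before C2-N5 along the path has the numbers leaning against it: they put C2-N5 slightly ahead, though not by enough on every measure for a firm call.

How high is the barrier? The calculation gives a barrier of 11.3 kcal/mol in electronic energy above the minimum at the reactant end of the path at ωB97M-V/def2-TZVP//B3LYP-D3(BJ)/def2-SVP in the gas phase. The path itself shows a barrier of 7.8 kcal/mol in electronic energy above the minimum at the reactant end of the path at B3LYP-D3(BJ)/def2-SVP in the gas phase. The blind forecast of 31.0 kcal/mol for the barrier in electronic energy above the minimum at the reactant end of the path at B3LYP-D3(BJ)/def2-SVP in the gas phase lies 23.2 kcal/mol over the calculated value.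

The path goes on beyond the point at 27% of the stretch of the path in which the bonds change: the energy there is still 39.9 kcal/mol above the minimum at the product end of the path. The step carries a -32.1 kcal/mol reaction energy in electronic energy between the minima at the two ends of the path at B3LYP-D3(BJ)/def2-SVP in the gas phase.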